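Student: I am stuck on this reaction, `Fc1c(F)c(F)c(/[CH:1]=[CH:4]/[CH2:7][Si:8](F)(F)F)c(F)c1F>>Fc1c(F)c(F)c([C@H:1]([CH:4]=[CH2:7])[Si:8](F)(F)F)c(F)c1F`: what happens on the way from left to right, and how high is the climb?

Tutor: Let us go through it slowly, beginning with what the drawing tells you. On the left, Si8 carries three fluorine atoms and sits on C7, a methylene carbon. C7 is joined by a single bond to C4, and C4 is joined by a double bond to C1. C1 carries one hydrogen and the pentafluorophenyl ring. That ring has six carbons, and five of them bear fluorine; the sixth joins the chain.

Now read the right side the same way. Si8, still with its three fluorine atoms, sits on C1, which also keeps its hydrogen and the ring. C1 is joined by a single bond to C4, and C4 by a double bond to C7, which is now a terminal methylene end. C1 has become a stereocentre in the drawing, with four different groups on it.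

These are the bonds to watch. Si8-C1 forms and Si8-C7 breaks. C4-C1 drops to a single bond, and C7-C4 rises to a double bond. Every hydrogen and fluorine stays on its atom, and the two sides hold the same atoms.

The step drawn here, read from left to right, is a 1,3-silyl shift of an allylsilane.

Two things need saying before any number. The level here is B3LYP-D3(BJ)/def2-SVP in the gas phase and the kind of energy electronic energy, save where another is named; a barrier is measured from the minimum at the reactant end of the path. By bond order is meant the Wiberg bond order in the IAO basis.

Now walk along the path from the reactant end. Look at Si8 and at its distances to C1 and C7. Once 26% of the stretch of the path in which the bonds change lies behind, the electronic energy at B3LYP-D3(BJ)/def2-SVP in the gas phase has come to 36.0 kcal/mol above the minimum at the reactant end of the path; Si8-C1 measures 2.47 Å (bond order 0.13), Si8-C7 measures 1.95 Å (0.63).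

How high is the top of the path? The path has a barrier in electronic energy above the minimum at the reactant end of the path at B3LYP-D3(BJ)/def2-SVP in the gas phase that comes to 45.3 kcal/mol. Beside it stands a barrier in electronic energy above the minimum at the reactant end of the path at ωB97M-V/def2-TZVP//B3LYP-D3(BJ)/def2-SVP in the gas phase that comes to 46.1 kcal/mol.

Where does the transition state lie? The transition state lies at 51% of the stretch of the path in which the bonds change. How far have the two bonds at Si8 come there, in bond order? The two forming and breaking bonds have made 51% of their change in bond order at the transition state, on average: by that measure (under 40% early, over 60% late) it is central; where it lies on the way, in per cent of the stretch, is another measure. The path runs in one stage.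

Go back to Si8 once more, and to its distances to C1 and C7. Once 98% of the stretch of the path in which the bonds change lies behind, the electronic energy at B3LYP-D3(BJ)/def2-SVP in the gas phase has come to 24.6 kcal/mol above the minimum at the reactant end of the path; Si8-C1 measures 1.90 Å (bond order 0.74), Si8-C7 measures 2.74 Å (0.06). At 98% of that stretch the path is not yet at its end: the energy there lies 19.1 kcal/mol above the minimum at the product end of the path. The calculation gives a 5.5 kcal/mol reaction energy in electronic energy between the minima at the two ends of the path at B3LYP-D3(BJ)/def2-SVP in the gas phase.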